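Which groups actually sit on the reacting atoms? In `COC(=O)C[C:1]#[N+:8][S-:6]` the chain runs C1, N8, S6: C1 carries a methylene group that leads on to a methyl ester, N8 bears the formal positive charge and S6 the formal negative one. In `c1ccc([C:4]#[CH:9])nc1` the triple bond joins C4 and C9: C4 carries the pyridine ring, attached beside the ring nitrogen, and C9 carries a hydrogen.

What has to happen? C1 and S6 are the two ends of one molecule, C4 and C9 the two ends of the other, and each end needs a new partner. That can be done in two ways. Each product is drawn with a five-membered ring of three carbons, one nitrogen and one sulfur. One way is written `COC(=O)C[C:1]#[N+:8][S-:6].c1ccc([C:4]#[CH:9])nc1>>COC(=O)C[c:1]1[n:8][s:6][cH:9][c:4]1-c1ccccn1`. Here C1-C4 forms and S6-C9 forms, and the carbon with the pyridine ring ends up bonded to C1; this is the substituted carbon at carbon path. The other way is written `COC(=O)C[C:1]#[N+:8][S-:6].c1ccc([C:4]#[CH:9])nc1>>COC(=O)C[c:1]1[n:8][s:6][c:4](-c2ccccn2)[cH:9]1`. Here C1-C9 forms and S6-C4 forms, and the carbon with the pyridine ring ends up bonded to S6; this is the substituted carbon at sulfur path.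

Which fork would one pick from the structures alone? The forecaster reasoned that S6 was the soft nucleophilic end and C1 the electrophilic end. It thought that C9 would be the most reactive alkyne carbon with no substituent in the way. The forecaster expected that C1 bonding to C9 would give the better polarity match, which is probably mistaken, as the electron-poor pyridine ring tends to make C9 the electrophilic alkyne carbon and so the match for S6. It also reasoned that C1 approaching C4 would press the ester-bearing chain against the pyridine ring at the tighter carbon-carbon bond. The forecaster expected that the substituted carbon at sulfur path would have the lower barrier, and it guessed a definite gap between the two.

Energies come next, and their convention has to be fixed: unless something else is named, an energy here is an electronic energy at ωB97M-V/def2-TZVP on geometries from B3LYP-D3(BJ)/def2-SVP in the gas phase, and a barrier is counted from the separated molecules. On the ranking of the two paths, the blind forecast that the substituted carbon at sulfur path would have the lower barrier does not hold: the barrier in electronic energy above the separated molecules at ωB97M-V/def2-TZVP//B3LYP-D3(BJ)/def2-SVP in the gas phase on the substituted carbon at carbon path, 4.9 kcal/mol, is lower than that on the substituted carbon at sulfur path, 9.2 kcal/mol. The blind forecast of 2.5 kcal/mol for the gap by which the substituted carbon at sulfur path would lie below the other, both barriers taken in electronic energy above the separated molecules at ωB97M-V/def2-TZVP//B3LYP-D3(BJ)/def2-SVP in the gas phase, came out 6.8 kcal/mol too large.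

What margin stands between them? In the calculation, the barrier in electronic energy above the separated molecules at ωB97M-V/def2-TZVP//B3LYP-D3(BJ)/def2-SVP in the gas phase of the substituted carbon at carbon path lies 4.3 kcal/mol below that of the substituted carbon at sulfur path. The substituted carbon at carbon path is favoured over the substituted carbon at sulfur path, of the paths computed. How do the two products compare? The reaction energy in electronic energy between the separate, relaxed molecules of the two sides at ωB97M-V/def2-TZVP//B3LYP-D3(BJ)/def2-SVP in the gas phase on the substituted carbon at sulfur path, -92.9 kcal/mol, and that on the substituted carbon at carbon path, -93.0 kcal/mol, are about the same. And what does the geometry's own functional give for the same pair? The barrier in electronic energy above the separated molecules at B3LYP-D3(BJ)/def2-SVP in the gas phase on the substituted carbon at carbon path, 0.1 kcal/mol, is lower than that on the substituted carbon at sulfur path, 3.2 kcal/mol.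

What has to be known about the transition states themselves? A note on terms comes before them: the bond orders are of Wiberg's kind, in the IAO basis and the charges are IAO charges, at B3LYP-D3(BJ)/def2-SVP. How close have the reacting ends come? The optimised structures show lengths of 2.37 Å for C1-C4 and 2.62 Å for S6-C9 at the transition state of the substituted carbon at carbon path, and beside them lengths of 2.47 Å for C1-C9 and 2.64 Å for S6-C4 at the transition state of the substituted carbon at sulfur path. The transition state is early in both paths. At the transition state of the substituted carbon at sulfur path, S6-C4 and C1-C9 are about equally far along.

Where does the charge sit at these saddle points? On the alkyne carbons, one structure has C4 with a charge of -0.08 e at the transition state of the substituted carbon at carbon path and C9 with a charge of -0.19 e. The other has C4 with a charge of -0.07 e at the transition state of the substituted carbon at sulfur path and C9 with a charge of -0.23 e. Then come the two ends of the chain. The charge on C1 at the transition state of the substituted carbon at sulfur path, 0.07 e, is more negative than that at the transition state of the substituted carbon at carbon path, 0.14 e. The charge on S6 at the transition state of the substituted carbon at sulfur path, 0.08 e, is more positive than that at the transition state of the substituted carbon at carbon path, 0.04 e.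

Does the charge on S6 go along with the barrier here?

In this pair the lower barrier in electronic energy above the separated molecules at ωB97M-V/def2-TZVP//B3LYP-D3(BJ)/def2-SVP in the gas phase goes with the less positive charge on S6 at the transition state.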